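`C=[C:6]1C[C:5](C)=[C:8](N)[O:2]1`

Let us start with the ring in which the bonds change: at the saddle point the reacting atoms C6, O2, C8 and C5 form a ring of four atoms. On the board we have `C=[C:6]1C[C:5](C)=[C:8](N)[O:2]1`, a five-membered ring that holds O2, with a methylene group outside the ring on C6, an amino group on C8 and a methyl group on C5. The product we draw next to it is `C=[C:6]1C[C:5]1(C)[C:8](N)=[O:2]`, a three-membered carbon ring.

We read the changes off the two drawings. C6-O2 breaks, and that opens the ring of the starting compound. C6-C5 forms, and with the ring methylene carbon that already joins C6 and C5 we get the small carbon ring. C8-O2 rises to a double bond, which leaves O2 as the oxygen of an amide group. C8-C5 drops to a single bond, and C5 then carries four carbon neighbours. In effect C6 passes from O2 to C5, across C8.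

Now we need an energy scale, and we fix our convention here: the level is B3LYP-D3(BJ)/def2-SVP in the gas phase and the energies are given in electronic energy, unless something else is named; a barrier is counted from the minimum at the reactant end of the path. The saddle point and the minima on both sides of it come from that optimisation; every other level sees those structures as single points.

What is open, then? How high is the barrier for this shift of C6, and what does the number depend on? What does the dispersion term do to it? What does the step to the other level with its other basis set do to it?

We take the dispersion term as our opening item: at B3LYP-D3(BJ)/def2-SVP, in electronic energy, the D3(BJ) dispersion term moves the barrier, counted from the minimum at the reactant end of the path, by 0.4 kcal/mol, which counts as about the same. Next we turn to the other level: in electronic energy in the gas phase, the change from B3LYP-D3(BJ)/def2-SVP to M06-2X/def2-TZVP//B3LYP-D3(BJ)/def2-SVP raises the barrier, counted from the minimum at the reactant end of the path, by 4.6 kcal/mol.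

With the shifts on the board we write the barriers themselves beside them: keeping the structures of the saddle point and of the minima on both sides as B3LYP-D3(BJ)/def2-SVP gave them, the barrier in electronic energy above the minimum at the reactant end of the path in the gas phase is 59.5 kcal/mol at B3LYP-D3(BJ)/def2-SVP, 59.9 kcal/mol at B3LYP/def2-SVP and 64.1 kcal/mol at M06-2X/def2-TZVP.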